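Student: What does the isopropyl radical do to the methylene group of this substrate, and how hard is that step?

Tutor: Look at the groups on the reacting atoms in `[C@@]1(C(C)=C[C@H]2OC([C:1](=[CH2:5])[C@H]2[C@@H]1OC(C)=O)=O)(Cl)[C@@H](C)CCCOC(=O)C.C[CH:4]C>>O=C1[C:1]([CH2:5][CH:4](C)C)[C@@H]2[C@H](O1)C=C([C@@]([C@H]2OC(C)=O)([C@H](CCCOC(=O)C)C)Cl)C`. C5 is a methylene carbon, double-bonded to the ring carbon C1. C1 also carries the carbonyl carbon of the ring ester. C4 is the radical carbon, and it bears two methyl groups. In kind, the step is an attack of a carbon radical at the methylene end of an alkene that bears a carbonyl group. As drawn, C5-C4 forms and C5-C1 turns into a single bond, and the product has its unpaired electron on C1.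

From these structures the forecaster reasoned that the radical should be nucleophilic and the alkene electron-poor, so charge transfer should stabilise the transition state. It expected a strong sigma bond to replace a pi bond and the new radical to be delocalised into the carbonyl, so the step should be clearly exothermic. An early transition state with a long forming bond should follow from that. It expected the nucleophilic radical to shorten the forming bond slightly. The forecaster reasoned that dispersion would bind the partners before reaction, and that this would raise the electronic barrier. It reasoned that a tighter transition state would cost soft-mode entropy, which would add to the free-energy barrier.

Now the geometry. For the alkene bond, the optimised structures have C5-C1 measuring 1.32 Å at the reactant end of the path, then C5-C1 at 1.34 Å at the transition state and C5-C1 at 1.48 Å in the path's last minimum. The other bond in play shows C5-C4 at 2.41 Å at the transition state and C5-C4 at 1.55 Å at the product end of the path. The blind forecast of 2.31 Å for C5-C4 in the transition state is 0.10 Å shorter than the calculated value.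

Now the energies: gas-phase free energy (low modes after Grimme, at 298 K and 1 atm) is meant, counted from the complex of both partners. OrbMol v2 (a neural network potential) gave geometries and energies. This step has a barrier of 2.7 kcal/mol. The blind guess of 7.5 kcal/mol for the barrier lies 4.8 kcal/mol over the calculated value. For the whole step, the calculation returns a reaction energy of -26.1 kcal/mol, between the two end minima. Just one starting conformer and arrangement of the partners was followed. The potential was fitted to ωB97M-V with def2-TZVPD.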